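Which bonds have to be made and broken in `CC(=O)[C:2]1=[CH:10]C(=O)C=CC1=O.C[C:4](=[O:5])[O:8][OH:6]>>CC(=O)[C@:2]12C(=O)C=CC(=O)[C@H:10]1[O:6]2.C[C:4]([OH:5])=[O:8]`? Read the two sides with me. C2-O6 and C10-O6 form, so O6 bridges C2 and C10 in a three-membered ring of the product. H6-O5 forms, while O6-H6 and O6-O8 break. You can also read off that C2-C10 drops to a single bond, C4-O5 drops to a single bond, and O8-C4 rises to a double bond.

The step drawn here, read from left to right, is an epoxidation of an alkene by a peracid (the Prilezhaev reaction).

Where does the saddle point come from? It was optimised at B3LYP-D3(BJ)/def2-SVP, and so were the minima on both sides. Its shape is s-cis: the non-reacting exocyclic carbonyl group on C2 has its oxygen on the same side of its bond to C2 as the double bond C2-C10. Every other level you meet here is a single point on those structures. That leaves two questions open. How high is the barrier at each level? And how far does each number differ from the one at the level of the geometry?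

Note the setting, unless another is named: electronic energy, B3LYP-D3(BJ)/def2-SVP, the gas phase, with a barrier measured from the separated molecules. What do you get at the geometry's own level? The calculation gives a 16.2 kcal/mol barrier in electronic energy above the separated molecules at B3LYP-D3(BJ)/def2-SVP in the gas phase. The first single point carries a 21.6 kcal/mol barrier in electronic energy above the separated molecules at B3LYP/def2-SVP//B3LYP-D3(BJ)/def2-SVP in the gas phase. Now take the next one, which brings a 29.9 kcal/mol barrier in electronic energy above the separated molecules at ωB97M-V/def2-TZVP//B3LYP-D3(BJ)/def2-SVP in the gas phase. The remaining single point yields a 29.8 kcal/mol barrier in electronic energy above the separated molecules at ωB97X-D/def2-TZVP//B3LYP-D3(BJ)/def2-SVP in the gas phase.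

Now look at the two ends of the step. What does each level make of them? You start with a -39.2 kcal/mol reaction energy in electronic energy between the separate, relaxed molecules of the two sides at B3LYP-D3(BJ)/def2-SVP in the gas phase, and beside it stands a -39.0 kcal/mol reaction energy in electronic energy between the separate, relaxed molecules of the two sides at B3LYP/def2-SVP//B3LYP-D3(BJ)/def2-SVP in the gas phase. Then come a -43.7 kcal/mol reaction energy in electronic energy between the separate, relaxed molecules of the two sides at ωB97M-V/def2-TZVP//B3LYP-D3(BJ)/def2-SVP in the gas phase and a -43.9 kcal/mol reaction energy in electronic energy between the separate, relaxed molecules of the two sides at ωB97X-D/def2-TZVP//B3LYP-D3(BJ)/def2-SVP in the gas phase.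

So to the shifts, taken in the same order. What does the dispersion term do to the barrier? At B3LYP-D3(BJ)/def2-SVP, in electronic energy, the D3(BJ) dispersion term lowers the barrier, counted from the separated molecules, by 5.4 kcal/mol. And the two remaining levels? Take them one at a time. From B3LYP-D3(BJ)/def2-SVP to ωB97M-V/def2-TZVP//B3LYP-D3(BJ)/def2-SVP the barrier, counted from the separated molecules, rises by 13.7 kcal/mol; both barriers are in electronic energy in the gas phase. Finally, from B3LYP-D3(BJ)/def2-SVP to ωB97X-D/def2-TZVP//B3LYP-D3(BJ)/def2-SVP the barrier, counted from the separated molecules, rises by 13.6 kcal/mol; both barriers are in electronic energy in the gas phase.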